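The question is how high the barrier of `C=[C:1](OC)[O:3][CH:4](N)[O:6]C>>N[CH:4]=[O:3].C=[C:1](OC)[O:6]C` lies and what its transition state looks like.

The forecaster pictured a four-centre exchange among C1, O3, C4 and O6 on seeing these structures. As drawn, O3 bridges C1 and C4, C4 carries the amino group and O6 with its methyl group, and C1 carries a methoxy group and a methylene end. C1-O6 forms, C1-O3 and C4-O6 break, and C4-O3 rises to a double bond. The methoxy group on C4 would migrate to C1, and O3 would leave C1 to become the carbonyl oxygen of formamide. The forecaster reasoned that such an exchange should be costly in itself because the migrating oxygen would be partly bonded to two carbons at once with poor overlap. The forecaster argued that the substituents should lower this cost considerably. C4 should develop cation character as its bond to O6 lengthened, and the amino nitrogen and O3 should share that charge through their lone pairs. The departing oxygen should carry the matching negative charge, and C1 with its two oxygens should take it up easily. The forecaster pictured a methoxide bridging two electrophilic carbons. Such a zwitterionic saddle point would still cost real energy, but it should cost much less than a purely covalent shift. The forecaster reasoned that a strong carbonyl double bond and a relaxed product should make the step release energy. It concluded that the transition state should be central. The forming C1-O6 bond should still be long there, and the breaking C4-O6 bond should be stretched only moderately.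

For the height of the step, energies are given in electronic energy at ωB97M-V/def2-TZVP//B3LYP-D3(BJ)/def2-SVP in the gas phase, unless something else is named, and a barrier is counted from the minimum at the reactant end of the path. In the calculation, the barrier in electronic energy above the minimum at the reactant end of the path in the gas phase, always with the saddle point and the minima on both sides as optimised at B3LYP-D3(BJ)/def2-SVP, comes to 56.8 kcal/mol at B3LYP-D3(BJ)/def2-SVP, 63.7 kcal/mol at M06-2X/def2-TZVP and 59.6 kcal/mol at ωB97M-V/def2-TZVP. The blind forecast of 32.0 kcal/mol for the barrier in electronic energy above the minimum at the reactant end of the path at ωB97M-V/def2-TZVP//B3LYP-D3(BJ)/def2-SVP in the gas phase lies 27.6 kcal/mol under the calculated value.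

The geometry of the ring comes next. On the new bond, the path ends with a C1-O6 distance of 1.35 Å at the product end of the path, and the optimised saddle point has a C1-O6 distance of 1.73 Å at the transition state. The forecast of 2.10 Å for C1-O6 is 0.37 Å longer than the calculated value. For the bond that C4 gives up, the path starts from a C4-O6 distance of 1.40 Å at the reactant end of the path, and the saddle point has a C4-O6 distance of 1.86 Å at the transition state. The forecast of 1.90 Å for C4-O6 is 0.04 Å longer than the calculated value and counts as a hit. On the bond that C1 gives up, the path starts from a C1-O3 distance of 1.37 Å at the reactant end of the path, and the saddle point has a C1-O3 distance of 1.74 Å at the transition state. C1-O6 at the transition state, 1.73 Å, and C1-O3, 1.74 Å, are about the same, and C1-O3 at the transition state, 1.74 Å, is shorter than C4-O6, 1.86 Å.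

How far has each bond come at the saddle point? Here charges are IAO charges and bond orders are Wiberg bond orders in the IAO basis, at B3LYP-D3(BJ)/def2-SVP. The computed structure carries C1-O6 with a bond order of 0.52 at the transition state, C1-O3 with a bond order of 0.49 and C4-O6 with a bond order of 0.39. The carbonyl of formamide appears as C4-O3 with a bond order of 1.22. C1-O6 has covered 49% of the way to its product bond order, and C1-O3 has covered 50% of the way to its product bond order. C4-O6 has covered 59% of the way to its product bond order. C1-O3 and C1-O6 are about equally far along at the transition state, and along the path C1-O3 and C1-O6 change together. Along the path the bonds change in one stage. On average the three forming and breaking bonds stand at 53% of their change in bond order at the transition state, with a synchronicity of 0.94 at the transition state. The blind forecast that the transition state would be central holds: the saddle point is central.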